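The bonds to be made and broken stand in `C[C@:1]1(CC#N)[CH:9]=[CH:3][O:6]1>>C/[C:1](CC#N)=[CH:9]/[CH:3]=[O:6]`: O6-C1 breaks, O6-C3 rises to a double bond, C9-C1 rises to a double bond, and C3-C9 drops to a single bond. The step drawn here, read from left to right, is a four-electron ring opening of a 2H-oxete.

The reactant is a ring of four atoms. One ring carbon, C1, carries a methyl group and a methylene that bears the cyano group, and the ring oxygen O6 is attached to it. One molecule goes in and one comes out, so no partner has to be brought up. How high is the climb to the saddle point? From which point is it counted? How far does the figure move with the method applied to the same geometries, and with a surrounding continuum? Where does the step end?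

The climb needs a convention first. The level is ωB97M-V/def2-TZVP//B3LYP-D3(BJ)/def2-SVP in the gas phase and the energies are given in electronic energy, unless something else is named; a barrier is counted from the reactant at its lowest located minimum. On that footing the step faces a barrier of 29.1 kcal/mol in electronic energy above the reactant at its lowest located minimum at ωB97M-V/def2-TZVP//B3LYP-D3(BJ)/def2-SVP in the gas phase.

From where else can the count begin? The path from the saddle point ends on the reactant side in a minimum of its own, and that minimum is a further starting point. Counted from it, the step has a barrier of 29.1 kcal/mol in electronic energy above the minimum at the reactant end of the path at ωB97M-V/def2-TZVP//B3LYP-D3(BJ)/def2-SVP in the gas phase.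

What happens when the structures stay as they are and only the energy evaluation changes? With the saddle point and the minima on both sides kept as optimised at B3LYP-D3(BJ)/def2-SVP, the barrier in electronic energy above the reactant at its lowest located minimum in the gas phase comes to 25.8 kcal/mol at B3LYP-D3(BJ)/def2-SVP, 25.4 kcal/mol at B3LYP/6-31G(d), 25.0 kcal/mol at B3LYP-D3(BJ)/6-31G(d), 30.9 kcal/mol at ωB97X-D/def2-SVP and 29.1 kcal/mol at ωB97M-V/def2-TZVP. Taking the alternatives one at a time, set against B3LYP-D3(BJ)/def2-SVP, B3LYP/6-31G(d)//B3LYP-D3(BJ)/def2-SVP moves the barrier, counted from the reactant at its lowest located minimum, by 0.5 kcal/mol, which counts as about the same, both in electronic energy in the gas phase. In the same comparison, set against B3LYP-D3(BJ)/def2-SVP, B3LYP-D3(BJ)/6-31G(d)//B3LYP-D3(BJ)/def2-SVP moves the barrier, counted from the reactant at its lowest located minimum, by 0.8 kcal/mol, which counts as about the same, both in electronic energy in the gas phase. Then, set against B3LYP-D3(BJ)/def2-SVP, ωB97X-D/def2-SVP//B3LYP-D3(BJ)/def2-SVP raises the barrier, counted from the reactant at its lowest located minimum, by 5.0 kcal/mol, both in electronic energy in the gas phase.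

Does a continuum around the molecule move the barrier? With the first solvent, going from the gas phase to a conductor-like polarizable continuum model of acetonitrile at B3LYP-D3(BJ)/def2-SVP, in electronic energy, lowers the barrier, counted from the reactant at its lowest located minimum, by 1.3 kcal/mol. For the other model of that solvent, going from the gas phase to the SMD (solvation model based on density) continuum model of acetonitrile at B3LYP-D3(BJ)/def2-SVP, in electronic energy, lowers the barrier, counted from the reactant at its lowest located minimum, by 1.2 kcal/mol. The second solvent comes next, again under two models. Going from the gas phase to a conductor-like polarizable continuum model of toluene at B3LYP-D3(BJ)/def2-SVP, in electronic energy, moves the barrier, counted from the reactant at its lowest located minimum, by 0.7 kcal/mol, which counts as about the same. With the other one, going from the gas phase to the SMD (solvation model based on density) continuum model of toluene at B3LYP-D3(BJ)/def2-SVP, in electronic energy, moves the barrier, counted from the reactant at its lowest located minimum, by 0.6 kcal/mol, which counts as about the same.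

Where does the step lead? The open chain has C9-C1 and O6-C3 as double bonds, and the ring is gone. The opening has a reaction energy in electronic energy between the minima at the two ends of the path at B3LYP-D3(BJ)/def2-SVP in the gas phase that comes to -26.4 kcal/mol. The step shows a reaction energy in electronic energy between the minima at the two ends of the path at ωB97M-V/def2-TZVP//B3LYP-D3(BJ)/def2-SVP in the gas phase that comes to -20.7 kcal/mol.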